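`Fc1cc(F)cc(/[C:3]([CH:1]=[CH2:10])=[CH:4]/[CH:9]=[CH:2]\[CH3:5])c1`

H5-C10 and H5-C5, one bond to be made and one to be broken, are the bonds at stake in `Fc1cc(F)cc(/[C:3]([CH:1]=[CH2:10])=[CH:4]/[CH:9]=[CH:2]\[CH3:5])c1>>Fc1cc(F)cc([C:3](=[CH:1]/[CH3:10])/[CH:4]=[CH:9]\[CH:2]=[CH2:5])c1`.

The step drawn here, read from left to right, is a [1,7]-sigmatropic hydrogen shift.

What is the reactant? It is an open chain of seven carbon atoms, running C5, C2, C9, C4, C3, C1, C10, with three double bonds as drawn: C2-C9, C4-C3 and C1-C10. The single bonds C9-C4 and C3-C1 stand between them, so the triene is conjugated from C2 to C10.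

What sits at the two carbon atoms that H5 connects? C5 is a methyl carbon at one end of the chain. It bears three hydrogen atoms, H5 among them, and its one bond to carbon goes to C2. C10 at the other end is a methylene carbon with two hydrogen atoms, doubly bonded to C1.

What stands on the chain between them? C3 bears a phenyl ring of six carbon atoms with a fluorine atom at each of the two meta positions. No bond of that ring is among those that change. C1, C2, C4 and C9 each bear one hydrogen atom.

Which bonds of the chain change? H5-C5 breaks and H5-C10 forms. C5-C2 rises to a double bond, C9-C4 rises to a double bond and C3-C1 rises to a double bond. C2-C9, C4-C3 and C1-C10 each drop to a single bond.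

What is new in the product? C10 now bears three hydrogen atoms, the former H5 among them, as a methyl group on C1. C5 is now a methylene end with two hydrogen atoms.

The geometries come from B3LYP-D3(BJ)/def2-SVP; the barriers, electronic energies in the gas phase, count from the reactant at its lowest located minimum.

The barrier of this step: 21.7 kcal/mol at B3LYP-D3(BJ)/def2-SVP; 23.7 kcal/mol at B3LYP-D3(BJ)/def2-TZVP; the move, +2.0 kcal/mol.

For that change the class's median is +2.1 kcal/mol over 151 steps computed alike; eight of ten lie between +1.8 kcal/mol and +2.7 kcal/mol; this step lies inside that span.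

In eight of ten or more of these steps the class's median, added to the barrier at B3LYP-D3(BJ)/def2-SVP, gave the barrier at B3LYP-D3(BJ)/def2-TZVP to within 0.6 kcal/mol: on a next step of the class computed alike allow for that much.

Tried on this step: 23.8 kcal/mol expected, 23.7 kcal/mol found at B3LYP-D3(BJ)/def2-TZVP: off by 0.1 kcal/mol, inside the allowance.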